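How much does the barrier of this step depend on the level of theory I pick?

Let us begin with the drawing: `C[Si](C)(C)O[C:3](=[CH2:2])[O:5][CH2:7]/[CH:4]=[CH:8]/C=O>>C[Si](C)(C)O[C:3]([CH2:2][C@@H:8](C=O)[CH:4]=[CH2:7])=[O:5]`. On the left, C3 carries a trimethylsilyl group through one oxygen and O5 as its other oxygen, and it is double-bonded to the methylene end C2. O5 is bonded to the methylene carbon C7, C7 to C4, and C4 is double-bonded to C8, which bears the aldehyde group. On the right, the trimethylsilyl group still sits on an oxygen of C3, the aldehyde group still sits on C8, and the atoms are connected differently. C2-C8 forms and O5-C7 breaks. C3-O5 rises to a double bond, as does C7-C4, while C2-C3 and C4-C8 each drop to a single bond.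

As drawn, from left to right, this step is a Claisen-type [3,3]-sigmatropic rearrangement of an allyl vinyl or allyl aryl ether, sulfide or amine.

At the saddle point the reacting atoms form a ring of six atoms, in a chair. That saddle point and the minima on both sides were optimised at B3LYP-D3(BJ)/def2-SVP, and every other level here is a single point on those geometries. What does each change of level do to the barrier, and in which direction?

One convention first: what follows is electronic energy at B3LYP-D3(BJ)/def2-SVP in the gas phase, with each barrier counted from the reactant at its lowest located minimum, wherever nothing else is named.

What does the dispersion term do? Here, at B3LYP-D3(BJ)/def2-SVP, in electronic energy, the D3(BJ) dispersion term moves the barrier, counted from the reactant at its lowest located minimum, by 0.3 kcal/mol: the two values count as about the same. And the basis set? For this saddle point, going from B3LYP-D3(BJ)/def2-SVP to B3LYP-D3(BJ)/def2-TZVP//B3LYP-D3(BJ)/def2-SVP, in electronic energy in the gas phase, lowers the barrier, counted from the reactant at its lowest located minimum, by 2.1 kcal/mol. What about a different functional on that same basis set? For this step, going from B3LYP-D3(BJ)/def2-SVP to M06-2X/def2-TZVP//B3LYP-D3(BJ)/def2-SVP, in electronic energy in the gas phase, raises the barrier, counted from the reactant at its lowest located minimum, by 5.2 kcal/mol. And a third functional on that basis set? Here, going from B3LYP-D3(BJ)/def2-SVP to ωB97M-V/def2-TZVP//B3LYP-D3(BJ)/def2-SVP, in electronic energy in the gas phase, raises the barrier, counted from the reactant at its lowest located minimum, by 4.1 kcal/mol. The remaining level differs in functional and basis set at once: going from B3LYP-D3(BJ)/def2-SVP to ωB97X-D/6-311+G(d,p)//B3LYP-D3(BJ)/def2-SVP, in electronic energy in the gas phase, raises the barrier, counted from the reactant at its lowest located minimum, by 3.9 kcal/mol.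

Now for the barriers themselves. Level after level on the same structures (the saddle point and the minima on both sides, from B3LYP-D3(BJ)/def2-SVP), the barrier in electronic energy above the reactant at its lowest located minimum in the gas phase reads 21.5 kcal/mol at B3LYP-D3(BJ)/def2-SVP, 21.8 kcal/mol at B3LYP/def2-SVP, 19.4 kcal/mol at B3LYP-D3(BJ)/def2-TZVP, 26.7 kcal/mol at M06-2X/def2-TZVP, 25.6 kcal/mol at ωB97M-V/def2-TZVP and 25.4 kcal/mol at ωB97X-D/6-311+G(d,p).

And the two ends of the step? The step carries a -29.4 kcal/mol reaction energy between the reactant and the product, each at its lowest located minimum, in electronic energy at B3LYP-D3(BJ)/def2-SVP in the gas phase. Next comes a -31.5 kcal/mol reaction energy between the reactant and the product, each at its lowest located minimum, in electronic energy at B3LYP/def2-SVP//B3LYP-D3(BJ)/def2-SVP in the gas phase. Then comes a -29.2 kcal/mol reaction energy between the reactant and the product, each at its lowest located minimum, in electronic energy at B3LYP-D3(BJ)/def2-TZVP//B3LYP-D3(BJ)/def2-SVP in the gas phase. The step also has a -29.4 kcal/mol reaction energy between the reactant and the product, each at its lowest located minimum, in electronic energy at M06-2X/def2-TZVP//B3LYP-D3(BJ)/def2-SVP in the gas phase. Beside it stands a -32.5 kcal/mol reaction energy between the reactant and the product, each at its lowest located minimum, in electronic energy at ωB97M-V/def2-TZVP//B3LYP-D3(BJ)/def2-SVP in the gas phase. Finally there is a -32.9 kcal/mol reaction energy between the reactant and the product, each at its lowest located minimum, in electronic energy at ωB97X-D/6-311+G(d,p)//B3LYP-D3(BJ)/def2-SVP in the gas phase.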